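I start from the drawing: `CCC[C:7]#[N+:2][N-:9]C.CS(=O)(=O)[C:4]#[N:6]>>CCC[c:7]1[n:2][n:9](C)[c:4](S(C)(=O)=O)[n:6]1`. Partner A is `CCC[C:7]#[N+:2][N-:9]C`, which bears N2, C7 and N9, and partner B is `CS(=O)(=O)[C:4]#[N:6]`, which bears C4 and N6. I go through the reacting atoms one at a time. A propyl group sits on C7. A methyl group sits on N9. N2 stands between those two atoms and carries no group. On partner B, a methylsulfonyl group sits on C4, and N6 is the bare end of the cyano group.

As drawn, from left to right, this step is a 1,3-dipolar cycloaddition of a nitrile imine to a cyano group.

I list the bond changes next. Two bonds have to form: C7-N6 and N9-C4. C7-N2 and N6-C4 are triple bonds in the drawing, and each ends as a ring bond of the product. The product is a five-membered ring. I now have my questions. Which pairing of frontier orbitals has the narrower gap? How long are the new bonds at the saddle point? How far have they come? Where does charge go? How high is the climb, and where does the step end?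

I take the orbitals to begin with. The gap from the HOMO of partner A to the LUMO of partner B at B3LYP-D3(BJ)/def2-SVP, 4.4 eV, is smaller than the gap from the HOMO of partner B to the LUMO of partner A at B3LYP-D3(BJ)/def2-SVP, 9.0 eV.

Now the saddle point. The optimised structure has a single imaginary frequency of 156i cm-1. The new bonds stand at 2.52 Å for C7-N6 and 2.12 Å for N9-C4 at the transition state. At the other end of the path, I find C7-N6 at 1.37 Å at the product end of the path and N9-C4 at 1.35 Å.

Next I ask how far the bonding has come. Bond orders are Wiberg bond orders in the IAO basis and charges are IAO charges, at B3LYP-D3(BJ)/def2-SVP. At the saddle point I read a bond order of 0.13 for C7-N6 at the transition state and a bond order of 0.26 for N9-C4. On average the two forming bonds stand at 13% of their change in bond order. The two old triple bonds carry a bond order of 2.19 for C7-N2 and a bond order of 2.64 for N6-C4. I can now place this point on the path: the saddle point is early.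

Charge comes next, and I compare one atom on each partner. On partner A, I set a charge of -0.30 e on N9 at the reactant end of the path beside a charge of -0.23 e on N9 at the transition state. On partner B, I set a charge of -0.20 e on N6 at the reactant end of the path beside a charge of -0.30 e on N6 at the transition state.

That leaves the energies. The setting, unless another is named: electronic energy, ωB97M-V/def2-TZVP//B3LYP-D3(BJ)/def2-SVP, the gas phase, with a barrier measured from the complex of the two partners. How high is the climb? The calculation gives a barrier of 3.3 kcal/mol in electronic energy above the complex of the two partners at ωB97M-V/def2-TZVP//B3LYP-D3(BJ)/def2-SVP in the gas phase. Where does the step end? I close the path with a reaction energy that comes to -90.7 kcal/mol in electronic energy between the minima at the two ends of the path at ωB97M-V/def2-TZVP//B3LYP-D3(BJ)/def2-SVP in the gas phase.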